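Take the reaction as drawn, `C[C:1]1=[CH:5][CH:2]=[CH:7]C1.CC(=O)OC[CH:4]=[O:6]>>CC(=O)OC[C@H:4]1[C@:1]2(C)C[C@@H:7]([CH:2]=[CH:5]2)[O:6]1`, and look at what sits on the reacting atoms. C1, at one end of the diene, carries a methyl group, while C7, at the other end, carries only hydrogen. C4 is the aldehyde carbon and bears the acetoxymethyl group, and O6 is the aldehyde oxygen. The diene is a ring of five carbons, closed by a methylene group between C1 and C7.

What has to change? Two bonds form: C1-C4 forms and C7-O6 forms. C4-O6 drops to a single bond, C1-C5 and C2-C7 each drop to a single bond, and C5-C2 rises to a double bond.

The step drawn here, read from left to right, is a hetero-Diels-Alder reaction of a diene with a heterodienophile.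

The transition state in the calculation is endo, and its reacting atoms form a ring of six atoms.

How high should the climb be? The forecaster reasoned that an unactivated aldehyde with a cyclic diene should react with more difficulty than the partners of a carbon-carbon cycloaddition, because the carbonyl pi bond was strong and the polarity match only moderate. It reasoned that trading a strong carbonyl pi bond and a diene pi bond for one carbon-carbon and one carbon-oxygen sigma bond should leave the product clearly below the reactants. That drop should stay short of what an all-carbon cycloaddition would release.

Now to the calculation. For the energies, here the level is ωB97M-V/def2-TZVP//B3LYP-D3(BJ)/def2-SVP in the gas phase, energies are told in electronic energy and a barrier is measured from the separated molecules, save where something else is named. The calculation puts the climb at a barrier of 18.6 kcal/mol at ωB97M-V/def2-TZVP//B3LYP-D3(BJ)/def2-SVP in the gas phase, in electronic energy, above the separated molecules. As for the height of that saddle point, the blind forecast of 26.0 kcal/mol for the barrier in electronic energy above the separated molecules at ωB97M-V/def2-TZVP//B3LYP-D3(BJ)/def2-SVP in the gas phase proved 7.4 kcal/mol too high.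

So far you have the bare electronic energy. What do the other kinds of energy make of the same saddle point? Zero-point energy brings you to a barrier of 20.9 kcal/mol at ωB97M-V/def2-TZVP//B3LYP-D3(BJ)/def2-SVP in the gas phase, in electronic energy with zero-point energy, above the separated molecules.

The enthalpy of activation is the heat content of the saddle point minus that of the separated molecules, with zero-point and thermal energy counted in. Next comes a barrier of 20.1 kcal/mol at ωB97M-V/def2-TZVP//B3LYP-D3(BJ)/def2-SVP in the gas phase, in enthalpy, above the separated molecules. The step to free energy yields a barrier of 33.0 kcal/mol at ωB97M-V/def2-TZVP//B3LYP-D3(BJ)/def2-SVP in the gas phase, in free energy (harmonic, 1 atm), above the separated molecules. Treating the low modes after Grimme yields a barrier of 34.4 kcal/mol at ωB97M-V/def2-TZVP//B3LYP-D3(BJ)/def2-SVP in the gas phase, in free energy (low modes after Grimme, 1 atm), above the separated molecules.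

And the standard state? The harmonic treatment with the molar standard state stands at a barrier of 31.1 kcal/mol at ωB97M-V/def2-TZVP//B3LYP-D3(BJ)/def2-SVP in the gas phase, in free energy (harmonic, 1 M), above the separated molecules. The Grimme treatment with the molar standard state stands at a barrier of 32.5 kcal/mol at ωB97M-V/def2-TZVP//B3LYP-D3(BJ)/def2-SVP in the gas phase, in free energy (low modes after Grimme, 1 M), above the separated molecules.

Now keep the geometries and change the method. One set of structures, the saddle point and the minima on both sides as optimised at B3LYP-D3(BJ)/def2-SVP, gives a barrier in electronic energy above the separated molecules in the gas phase of 15.6 kcal/mol at B3LYP-D3(BJ)/def2-SVP, 22.4 kcal/mol at B3LYP/6-31G(d), 14.2 kcal/mol at B3LYP-D3(BJ)/6-31G(d), 18.1 kcal/mol at M06-2X/6-311+G(d,p) and 18.6 kcal/mol at ωB97M-V/def2-TZVP. Take the levels in turn, each against the level of the geometry. To begin, from B3LYP-D3(BJ)/def2-SVP to B3LYP/6-31G(d)//B3LYP-D3(BJ)/def2-SVP the barrier, counted from the separated molecules, rises by 6.8 kcal/mol; both barriers are in electronic energy in the gas phase. Next, from B3LYP-D3(BJ)/def2-SVP to B3LYP-D3(BJ)/6-31G(d)//B3LYP-D3(BJ)/def2-SVP the barrier, counted from the separated molecules, falls by 1.4 kcal/mol; both barriers are in electronic energy in the gas phase. Finally, from B3LYP-D3(BJ)/def2-SVP to M06-2X/6-311+G(d,p)//B3LYP-D3(BJ)/def2-SVP the barrier, counted from the separated molecules, rises by 2.5 kcal/mol; both barriers are in electronic energy in the gas phase.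

Where does the step lead? The path closes with a -8.6 kcal/mol reaction energy at ωB97M-V/def2-TZVP//B3LYP-D3(BJ)/def2-SVP in the gas phase, in electronic energy, between the minima at the two ends of the path. The geometry's own level arrives at a -3.1 kcal/mol reaction energy at B3LYP-D3(BJ)/def2-SVP in the gas phase, in electronic energy, between the minima at the two ends of the path. The overall balance comes to a -13.2 kcal/mol reaction energy at ωB97M-V/def2-TZVP//B3LYP-D3(BJ)/def2-SVP in the gas phase, in electronic energy, between the separate, relaxed molecules of the two sides. The blind forecast of -14.0 kcal/mol for the reaction energy in electronic energy between the separate, relaxed molecules of the two sides at ωB97M-V/def2-TZVP//B3LYP-D3(BJ)/def2-SVP in the gas phase proved 0.8 kcal/mol too low, which counts as a hit.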